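`CC[n:3]1[n:4][c:8](C(C)C)[o:5][c:1]1=O`

An ethyl group sits on N3 and an isopropyl group on C8 in the step drawn as `CC[n:3]1[n:4][c:8](C(C)C)[o:5][c:1]1=O>>CC[N-:3][N+:4]#[C:8]C(C)C.O=[C:1]=[O:5]`. The step drawn here, read from left to right, is a loss of carbon dioxide from a 1,3,4-oxadiazol-2(3H)-one to a nitrile imine. The ring of the reactant has five members, N3, N4, C8, O5 and C1 in that order, and C1 carries an exocyclic carbonyl oxygen. O5 bridges the two ring carbons, C1 and C8, while N3 and N4 stand side by side between them. N4 bears no substituent outside the ring and is joined to C8 by a double bond in the drawn form. The bonds that break are C8-O5 and N3-C1, so each of the two ring carbons parts from one ring heteroatom and the ring opens into two fragments. One fragment holds C1, O5 and the carbonyl oxygen; in it C1-O5 rises to a double bond, and C1 bears two doubly bonded oxygens. The other is an open chain in which C8-N4 is drawn as a triple bond, N4 bears a formal positive charge and N3 a formal negative charge.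

Gas phase, electronic energies, barriers from the reactant at its lowest located minimum; the geometries come from B3LYP-D3(BJ)/def2-SVP. From B3LYP/def2-SVP to B3LYP-D3(BJ)/def2-SVP this step's barrier goes from 53.8 kcal/mol to 53.5 kcal/mol: by -0.3 kcal/mol. The 111 steps of its class computed alike show +0.1 kcal/mol in the median for that change, eight of ten between -0.3 kcal/mol and +0.2 kcal/mol: this step lies at the lower edge of that span. The class's median move is small, +0.1 kcal/mol, so it is the allowance that counts; the barrier at B3LYP-D3(BJ)/def2-SVP of a next step computed alike is estimated by its barrier at B3LYP/def2-SVP with the class's median added, give or take 0.4 kcal/mol: of the steps counted, eight of ten or more bear that out. With nothing added this step's barriers at B3LYP/def2-SVP and at B3LYP-D3(BJ)/def2-SVP lie 0.3 kcal/mol apart; adding the median gives 53.9 kcal/mol and leaves 0.4 kcal/mol: within the allowance; on this step the median added makes the miss larger, not smaller. This step belongs to the 111 steps counted.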